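A: Look at the groups on this drawing: `[H]/N=C(/NCCC[C@H](NC(=O)c1ccc(-[c:8]2[n:1][n:2][c:7](C)[n:11][n:6]2)cc1)C(=O)O)NOC.C1C[CH:9]=[CH:4]1>>[H]/N=C(/NCCC[C@H](NC(=O)c1ccc([C@:8]23[N:1]=[N:2][C@:7](C)([N:11]=[N:6]2)[C@@H:9]2CC[C@H:4]32)cc1)C(=O)O)NOC`. C8 bears a benzene ring with the amide para to it, and C7 bears a methyl group. C8 sits between N1 and N6, C7 between N2 and N11, and those four nitrogens carry no substituent.

B: And the other partner?

A: C4 and C9 are the alkene carbons of the cyclobutene. Each bears one hydrogen and one methylene group of that ring.

B: What changes in the drawn bonds?

A: The drawing shows a cycloaddition of an alkene to a tetrazine, as far as the bicycle that still holds nitrogen. Two bonds form, C8-C4 and C7-C9. C4-C9 turns into a single bond. N1-N2 and N11-N6 rise to double bonds, while C8-N1, C8-N6, N2-C7 and C7-N11 drop to single bonds.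

B: C8 and C7 carry different groups. Do C8-C4 and C7-C9 reach the same length at the transition state?

A: C7-C9 at the saddle, 2.11 Å, is shorter than C8-C4, 2.18 Å. For comparison, the product has a C8-C4 length of 1.55 Å at the end of the path and a C7-C9 distance of 1.54 Å at the product end.

B: What do the bond orders say at the transition state?

A: Here bond orders (Wiberg) and charges are from GFN2-xTB. The new bonds show C8-C4 with a bond order of 0.27 in the transition state and C7-C9 with a bond order of 0.31. The alkene carbons show C4-C9 with a bond order of 1.52.

B: And inside the ring?

A: Between the nitrogens stand N1-N2 with a bond order of 1.55 and N11-N6 with a bond order of 1.53. Around C8 the computation returns C8-N1 with a bond order of 1.22 and C8-N6 with a bond order of 1.24. Around C7 it has N2-C7 with a bond order of 1.22 and C7-N11 with a bond order of 1.23.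

B: Which partner gives up charge?

A: The cyclobutene has given up electron density at the saddle point, and the substrate has taken up electron density at the transition state.

B: How high does the barrier lie, and where does the step finish?

A: Both geometries and energies are those of the neural network potential OrbMol v2. The potential approximates ωB97M-V/def2-TZVPD. Geometries and energies both include a correction from a small network taught on related steps at the potential's target DFT level. One note on the energies: numbers mean gas-phase electronic energy, measured from the partners' complex. The calculation gives the step a 15.1 kcal/mol barrier. It closes with a -23.2 kcal/mol reaction energy, between the two end minima. Just one starting arrangement and conformer of the partners was followed.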